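On seeing the structures, the forecaster thought of a donor meeting an acceptor: a phenylthio group on an inner diene carbon, facing a carbonyl carbon made electrophilic by the two fluorines next to it.

The step as drawn is `c1ccc(S[C:1]([CH:8]=[CH2:9])=[CH2:6])cc1.FC(F)[CH:2]=[O:7]>>FC(F)[C@H:2]1[CH2:6][C:1](Sc2ccccc2)=[CH:8][CH2:9][O:7]1`. As drawn, from left to right, this step is a hetero-Diels-Alder reaction of a diene with a heterodienophile. Partner A is `[CH2:9]=[CH:8][C:1](=[CH2:6])Sc1ccccc1`, which bears C1, C6, C8 and C9, and partner B is `[O:7]=[CH:2]C(F)F`, which bears C2 and O7.

Reading the drawing atom by atom: C6 and C9 are the two ends of the diene, and C2 and O7 are the carbonyl atoms of the aldehyde. Two bonds form, C6-C2 and C9-O7. C1-C8 rises to a double bond, C6-C1 and C8-C9 drop to single bonds, and C2-O7 drops to a single bond. The new ring has six atoms, and the sulfur stays on C1.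

The forecaster reasoned that the sulfur on C1 would raise the electron density most at C6. C6-C2 should then be the bond driven by the donation into the carbonyl, while C9-O7 should trail it. The forecaster expected C6-C2 to be well along at the transition state, and it expected O7 to stay at a clear distance from C9. Since one bond would be advanced and the other barely begun, the overall position should be central. The forecaster judged that the match of diene and aldehyde would put the barrier under that of an unactivated aldehyde.

Now to the calculation. Unless something else is named, barriers are counted from the separated molecules and given in enthalpy, in the gas phase, at ωB97M-V/def2-TZVP//B3LYP-D3(BJ)/def2-SVP. As for the height of the climb, one set of structures, the saddle point and the minima on both sides as optimised at B3LYP-D3(BJ)/def2-SVP, gives a barrier in enthalpy above the separated molecules in the gas phase of 10.2 kcal/mol at B3LYP-D3(BJ)/def2-SVP, 14.3 kcal/mol at B3LYP-D3(BJ)/def2-TZVP, 13.1 kcal/mol at M06-2X/6-31G(d), 17.1 kcal/mol at ωB97X-D/def2-TZVP and 16.6 kcal/mol at ωB97M-V/def2-TZVP. The blind forecast of 17.0 kcal/mol for the barrier in enthalpy above the separated molecules at ωB97M-V/def2-TZVP//B3LYP-D3(BJ)/def2-SVP in the gas phase lies 0.4 kcal/mol over the calculated value and counts as a hit. For the step as a whole, the calculation has a -31.6 kcal/mol reaction energy between the separate, relaxed molecules of the two sides, in enthalpy at ωB97M-V/def2-TZVP//B3LYP-D3(BJ)/def2-SVP in the gas phase.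

Across the two partners, the gap from the HOMO of partner B to the LUMO of partner A at B3LYP-D3(BJ)/def2-SVP, 6.9 eV, is larger than the gap from the HOMO of partner A to the LUMO of partner B at B3LYP-D3(BJ)/def2-SVP, 4.0 eV.

Next, the saddle point itself, which has a single imaginary frequency of 467i cm-1. Of the stretching of the two forming bonds in the imaginary mode, C6-C2 makes up 79%. The carbon-carbon contact comes out as a C6-C2 distance of 1.93 Å at the transition state. The forecast of 2.05 Å for C6-C2 is 0.12 Å longer than the calculated value and counts as a hit. On the oxygen side, the optimised structure has a C9-O7 distance of 2.27 Å. The forecast of 2.45 Å for C9-O7 is 0.18 Å longer than the calculated value. For scale, the two contacts settle at a C6-C2 distance of 1.54 Å at the product end of the path and a C9-O7 distance of 1.42 Å.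

Distances are one measure, and electrons are another. Charges are IAO charges and bond orders are Wiberg bond orders in the IAO basis, at B3LYP-D3(BJ)/def2-SVP. The two new bonds carry a bond order of 0.52 for C6-C2 at the transition state and a bond order of 0.23 for C9-O7. Inside the diene frame, the computed values are a bond order of 1.30 for C1-C8, a bond order of 1.35 for C6-C1 and a bond order of 1.61 for C8-C9. The carbonyl stands at a bond order of 1.46 for C2-O7.

Between the partners, partner A has given up 0.32 e of charge at the transition state, and partner B has taken up 0.32 e of charge at the transition state. On the carbonyl oxygen, the path runs from a charge of -0.35 e on O7 at the reactant end of the path to a charge of -0.49 e on O7 at the transition state. On the carbonyl carbon, it runs from a charge of 0.24 e on C2 at the reactant end of the path to a charge of 0.14 e on C2 at the transition state.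

Last question: where on the path does the saddle point stand? C6-C2 has covered 52% of the way to its product bond order, and C9-O7 has covered 24% of the way to its product bond order. On average the two forming bonds stand at 38% of their change in bond order. The blind forecast that the transition state would be central does not hold: the transition state is early.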